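Two groups sit on the reacting carbons in `C[CH:1]=[C:6]=O.N#Cc1cccc([CH:7]=[O:3])c1>>C[C@H:1]1[C:6](=O)[O:3][C@H:7]1c1cccc(C#N)c1`: a methyl group on C1 of the ketene and, on C7 of the aldehyde, a benzene ring that carries a cyano group in the meta position. The step drawn here, read from left to right, is a [2+2] cycloaddition of a ketene with a carbonyl compound to a beta-lactone. The ketene `C[CH:1]=[C:6]=O` has a cumulated unit: C1 is doubly bonded to C6, and C6 is doubly bonded to an oxygen atom without a label. C1 bears the methyl group and one hydrogen, and C6 bears no hydrogen. The second molecule, `N#Cc1cccc([CH:7]=[O:3])c1`, is an aldehyde. Its C7 is doubly bonded to O3 and bears one hydrogen and the benzene ring. One ring carbon lies between the carbon that bears C7 and the carbon that bears the cyano group. Two bonds form between the molecules. The new bond C1-C7 joins the methyl-bearing carbon of the ketene to the carbonyl carbon of the aldehyde, and the new bond C6-O3 joins the central carbon of the ketene to the aldehyde oxygen. C1-C6 drops to a single bond, and C7-O3 drops to a single bond. The product `C[C@H:1]1[C:6](=O)[O:3][C@H:7]1c1cccc(C#N)c1` holds a new four-membered ring with one oxygen atom in it. There C1 bears the methyl group and one hydrogen, C6 keeps its doubly bonded oxygen, O3 links C6 to C7, and C7 bears the substituted benzene ring and one hydrogen. C1 and C7 are stereocentres, with both configurations specified in the drawing. The drawing shows no atom lost or gained: the product holds all the atoms of both molecules. In this class two molecules meet at the saddle point; level, geometries and harmonic frequencies: B3LYP-D3(BJ)/def2-SVP, gas phase; both barriers count from the separated molecules. Zero-point energy is what a molecule's vibrations keep at absolute zero; a barrier takes in its change from starting point to saddle point. The barrier goes from 18.4 kcal/mol in electronic energy to 19.6 kcal/mol with zero-point energy: by +1.2 kcal/mol. Over 380 counted reactions of the class: a median of +1.6 kcal/mol, +1.2 kcal/mol to +1.9 kcal/mol for four in five. What to try on a further reaction of the class: add 1.6 kcal/mol, allow a margin of 0.4 kcal/mol; at least four cases in five stayed inside that. This reaction's own sum, 20.0 kcal/mol, misses the computed 19.6 kcal/mol by 0.4 kcal/mol: inside the margin.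

How often such an estimate holds was counted on some computed cases of the class; for further cases it may hold less often.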